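Bonds to make and break in `Br[C:6]#[N+:3][O-:7].COC(=O)[C:9]#[N:8]>>COC(=O)[c:9]1[o:7][n:3][c:6](Br)[n:8]1`: C6-N8 forms, O7-C9 forms, the triple bond C6-N3 drops to a double bond, and the triple bond N8-C9 drops to a double bond.

As drawn, from left to right, this step is a 1,3-dipolar cycloaddition of a nitrile oxide to a nitrile.

No link between two atoms is cut outright in this drawing, as each pair that loses a bond order stays bonded. On the left stand two molecules. The nitrile oxide `[O-:7][N+:3]#[C:6]Br` carries bromine on C6. Its N3 bears the formal positive charge, and O7, singly bonded to N3, bears the formal negative charge. Its partner `COC(=O)[C:9]#[N:8]` is methyl cyanoformate, where C9 carries the methyl ester group, attached through the carbonyl carbon, and N8 is a terminal nitrogen with no substituent. On the right stands one molecule, `COC(=O)[c:9]1[n:8][c:6](Br)[n:3][o:7]1`, a methyl ester built on a five-membered oxadiazole ring that carries one bromine. Its atoms run O7, N3, C6, N8, C9 and back to O7, with the bromine on C6 and the ester group on C9. The formal charges on N3 and O7 are gone on this side.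

One set of geometries, optimised at B3LYP-D3(BJ)/def2-SVP, serves both levels; the energies are electronic, in the gas phase; reaction energies are differences between the separate, relaxed molecules of the two sides. This step's reaction energy reads -57.2 kcal/mol at B3LYP/def2-SVP and -61.2 kcal/mol at B3LYP-D3(BJ)/def2-SVP: the reaction energy shifts by -4.0 kcal/mol. Over 66 counted steps of this class, the shift has its median at -4.4 kcal/mol; -5.0 kcal/mol to -3.7 kcal/mol holds eight of ten; among those counted, this step lies inside that span. As to a further step of the class, take 4.4 kcal/mol off its reaction energy at B3LYP/def2-SVP to estimate the one at B3LYP-D3(BJ)/def2-SVP, give or take 0.7 kcal/mol, as far as that span reaches from the median; that margin is on the change of level alone. This step by the rule: -57.2 kcal/mol less 4.4 kcal/mol comes to -61.6 kcal/mol; the value computed at B3LYP-D3(BJ)/def2-SVP is -61.2 kcal/mol, 0.4 kcal/mol away, inside the margin.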